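On the furan `CO[c:6]1[cH:7][cH:1]o[cH:5]1`, the two ring carbons bonded to the ring oxygen are C1 and C5, and each carries a hydrogen. The methoxy group sits on C6, right beside C5, and C7 stands between C6 and C1. On the aldehyde `N#Cc1cccc([CH:9]=[O:4])c1`, C9 and O4 are the carbonyl pair, and the aryl ring on C9 has a cyano group at its meta position.

Bring the two together and the carbonyl bridges C1 and C5 of the furan. Two new bonds form, one to C9 and one to O4, and the reacting atoms make a ring of six at the transition state. The fork lies in which end of the carbonyl goes where. On the meta paths, C5-C9 and C1-O4 form: `CO[c:6]1[cH:7][cH:1]o[cH:5]1.N#Cc1cccc([CH:9]=[O:4])c1>>CO[C:6]1=[CH:7][C@H:1]2O[C@@H:5]1[C@H:9](c1cccc(C#N)c1)[O:4]2`. On the para paths, C1-C9 and C5-O4 form: `CO[c:6]1[cH:7][cH:1]o[cH:5]1.N#Cc1cccc([CH:9]=[O:4])c1>>CO[C:6]1=[CH:7][C@H:1]2O[C@@H:5]1[O:4][C@H:9]2c1cccc(C#N)c1`. Either way C9-O4 drops to a single bond. Each bond pattern comes as an endo and an exo path, which gives the four names endo meta, exo meta, endo para and exo para. The endo meta product `COC1=C[C@@H]2O[C@H]1[C@H](c1cccc(C#N)c1)O2` and the exo meta product `COC1=C[C@H]2O[C@@H]1[C@H](c1cccc(C#N)c1)O2` have the same connections and differ in their stereo marks.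

From the structures alone, the forecaster reasoned that the furan would be the electron-rich partner and the aldehyde the electron-poor one. The forecaster expected that electrons would flow from the furan into C9. The forecaster expected that the carbon-carbon bond would form well ahead of the carbon-oxygen bond and that positive charge would collect on the furan part. With C9 on C5, that charge should sit on C6 and C1, where both oxygens could help directly. With C9 on C1, it should sit on C7 and C5, and the methoxy group would be in the wrong place to help. The meta paths should therefore have clearly lower barriers than the para paths. In an endo approach the aryl ring should lie folded under the furan, where the two flat ring systems could stack. The forecaster expected that this contact would bring each endo barrier slightly below its exo partner. The forecaster judged that the split between meta and para would be the larger effect.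

Unless something else is named, barriers are counted from the separated molecules and given in electronic energy, in the gas phase, at ωB97M-V/def2-TZVP//B3LYP-D3(BJ)/def2-SVP. The blind forecast that the barriers would rise in the order the endo meta path, the exo meta path, the endo para path and the exo para path holds as far as the calculation tells them apart: in rising order of the barrier in electronic energy above the separated molecules at ωB97M-V/def2-TZVP//B3LYP-D3(BJ)/def2-SVP in the gas phase: the endo meta path, 16.0 kcal/mol; the exo meta path, 18.0 kcal/mol; the endo para path, 22.7 kcal/mol, and the exo para path, 23.5 kcal/mol, about the same.

Now the meta pair on its own. The barrier in electronic energy above the separated molecules at ωB97M-V/def2-TZVP//B3LYP-D3(BJ)/def2-SVP in the gas phase of the exo meta path lies 2.0 kcal/mol above that of the endo meta path. The endo meta path is favoured over the exo meta path, of the paths computed. Across the fork in bond patterns, the barrier in electronic energy above the separated molecules at ωB97M-V/def2-TZVP//B3LYP-D3(BJ)/def2-SVP in the gas phase of the endo para path lies 6.7 kcal/mol above that of the endo meta path. The barrier in electronic energy above the separated molecules at ωB97M-V/def2-TZVP//B3LYP-D3(BJ)/def2-SVP in the gas phase of the exo para path lies 7.5 kcal/mol above that of the endo meta path.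

The products come next. The calculation has a reaction energy on the endo meta path of -4.8 kcal/mol in electronic energy between the separate, relaxed molecules of the two sides at ωB97M-V/def2-TZVP//B3LYP-D3(BJ)/def2-SVP in the gas phase. Beside it stands a reaction energy on the exo meta path of -3.4 kcal/mol in electronic energy between the separate, relaxed molecules of the two sides at ωB97M-V/def2-TZVP//B3LYP-D3(BJ)/def2-SVP in the gas phase. Then comes a reaction energy on the endo para path of -3.9 kcal/mol in electronic energy between the separate, relaxed molecules of the two sides at ωB97M-V/def2-TZVP//B3LYP-D3(BJ)/def2-SVP in the gas phase. For the remaining path there is a reaction energy on the exo para path of -2.9 kcal/mol in electronic energy between the separate, relaxed molecules of the two sides at ωB97M-V/def2-TZVP//B3LYP-D3(BJ)/def2-SVP in the gas phase.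

What do the transition states look like? For reading the bonds, by bond order is meant the Wiberg bond order in the IAO basis, by charge the IAO charge, at B3LYP-D3(BJ)/def2-SVP. The transition state is central in all four paths. In the optimised structures, C5-C9 has made 65% of its change in bond order at the transition state of the endo meta path, and C1-O4 has made 40% of its change in bond order. At the transition state of the endo meta path, C5-C9 is further along than C1-O4. C5-C9 has made 66% of its change in bond order at the transition state of the exo meta path, and C1-O4 has made 40% of its change in bond order. At the transition state of the exo meta path, C1-O4 is less advanced than C5-C9. Turning to the para paths, C1-C9 has made 63% of its change in bond order at the transition state of the endo para path, and C5-O4 has made 45% of its change in bond order. On the remaining path, C1-C9 has made 63% of its change in bond order at the transition state of the exo para path, and C5-O4 has made 44% of its change in bond order.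

That leaves the carbonyl oxygen, which takes a new bond on every path. On the meta paths O4 carries -0.51 e on O4 at the transition state of the endo meta path and -0.52 e on O4 at the transition state of the exo meta path. On the para paths O4 carries -0.48 e on O4 at the transition state of the endo para path and -0.49 e on O4 at the transition state of the exo para path.

Does the charge on O4 at the transition state go along with the barrier here?

Among the four paths, in every pair that differs in both, the lower barrier in electronic energy above the separated molecules at ωB97M-V/def2-TZVP//B3LYP-D3(BJ)/def2-SVP in the gas phase goes with the more negative charge on O4 at the transition state; in two further pairs the barrier differs though that charge does not.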